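The question is how high the barrier is, and what the transition state looks like, for the step `COC(=O)c1ccc([C@H:4]2[CH:1]=[CH:3][CH2:5][O:8][S@:9]2=O)cc1>>COC(=O)c1ccc(/[CH:4]=[CH:1]/[CH:3]=[CH2:5])cc1.O=[S:9]=[O:8]`.

The forecaster could see the structures, the bonds that change, the level, the medium and what was asked; it could see no number of the calculation. The drawing shows the reactant `COC(=O)c1ccc([C@H:4]2[CH:1]=[CH:3][CH2:5][O:8][S@:9]2=O)cc1` as a six-membered ring of C4, C1, C3, C5, O8 and S9. C4 carries the aryl ring with its para ester group, and S9 carries a second oxygen outside the ring. C1 and C3 share the ring's double bond, while C5 is a methylene end joined to O8. As drawn, C4-S9 and C5-O8 break. C4-C1 rises to a double bond, C3-C5 rises to a double bond, C1-C3 drops to a single bond and O8-S9 rises to a double bond. The products are the diene `[CH2:5]=[CH:3]/[CH:1]=[CH:4]/c1ccc(C(=O)OC)cc1` and sulfur dioxide `O=S=O`, with C4 and C5 as the ends of the diene and the aryl ring still on C4.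

As drawn, from left to right, this step is a retro-hetero-Diels-Alder loss of sulfur dioxide from a sultine to a diene.

The forecaster reasoned that the carbon-sulfur bond was long and weak to begin with. It reasoned that the aryl ring on C4 would take up the allylic and benzylic character developing there as that bond stretched. The carbon-oxygen bond at C5 was expected to be shorter and stronger, and it should be less stretched at the saddle point. The forecaster guessed a length for each of the two bonds from this comparison. The forecaster argued that sulfur dioxide would be a very stable product and that the diene would gain full conjugation with the aryl ring. It concluded that the step would be close to thermoneutral in electronic energy, so the saddle point should be central. The forecaster pictured both bonds as partly broken and the diene as partly formed at that point. The forecaster judged that the stable product and the new conjugation would make the opening easy, and it guessed a figure for the barrier from them.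

Now the calculation. In it, the path runs in one stage. At the transition state the reacting atoms form a ring of six atoms, and the path is the endo one.

What are the distances of the two breaking bonds? The optimised structures give a C4-S9 distance of 1.90 Å at the reactant end of the path, then a C4-S9 distance of 2.38 Å at the transition state. The forecast of 2.45 Å for C4-S9 is 0.07 Å longer than the calculated value and counts as a hit. On the oxygen side the structures have a C5-O8 distance of 1.43 Å at the reactant end of the path, then a C5-O8 distance of 1.88 Å at the transition state. The forecast of 2.05 Å for C5-O8 is 0.17 Å longer than the calculated value.

Distances alone leave the electrons out of the account. Charges are IAO charges and bond orders are Wiberg bond orders in the IAO basis, at B3LYP-D3(BJ)/def2-SVP. The saddle point has C4-S9 with a bond order of 0.34 at the transition state and C5-O8 with a bond order of 0.46. The remaining ring bonds show C4-C1 with a bond order of 1.34, C3-C5 with a bond order of 1.36 and O8-S9 with a bond order of 1.09. The former ring double bond appears as C1-C3 with a bond order of 1.48.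

What do the atoms at the ends of the breaking bonds carry? The calculation places -0.25 e on C4 at the reactant end of the path, then -0.19 e on C4 at the transition state. The methylene end has -0.06 e on C5 at the reactant end of the path, then -0.11 e on C5 at the transition state. In the departing unit come -0.56 e on O8 at the reactant end of the path, then -0.66 e on O8 at the transition state. Sulfur shows 1.23 e on S9 at the reactant end of the path, then 1.23 e on S9 at the transition state.

How far has each bond come? C4-S9 has made 59% of its change in bond order, and C5-O8 has made 52% of its change in bond order. On average the two breaking bonds stand at 56% of their change in bond order, with a synchronicity of 0.93 at the transition state. The blind forecast that the transition state would be central holds: the saddle point is central.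

The energies remain. For these, unless something else is named, an energy here is an electronic energy with zero-point energy at ωB97M-V/def2-TZVP on geometries from B3LYP-D3(BJ)/def2-SVP in the gas phase, and a barrier is counted from the minimum at the reactant end of the path. The step as a whole carries a 1.0 kcal/mol reaction energy in electronic energy with zero-point energy between the minima at the two ends of the path at ωB97M-V/def2-TZVP//B3LYP-D3(BJ)/def2-SVP in the gas phase. Continuum models of the medium come in next. Going from the gas phase to the SMD (solvation model based on density) continuum model of acetonitrile at B3LYP-D3(BJ)/def2-SVP, in electronic energy, lowers the barrier, counted from the reactant at its lowest located minimum, by 1.1 kcal/mol. Going from the gas phase to the SMD (solvation model based on density) continuum model of toluene at B3LYP-D3(BJ)/def2-SVP, in electronic energy, moves the barrier, counted from the reactant at its lowest located minimum, by 0.5 kcal/mol, which counts as about the same.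

That leaves the barrier in the gas phase across the levels. With the saddle point and the minima on both sides kept as optimised at B3LYP-D3(BJ)/def2-SVP, the barrier in electronic energy with zero-point energy above the minimum at the reactant end of the path in the gas phase comes to 16.3 kcal/mol at B3LYP-D3(BJ)/def2-SVP, 23.9 kcal/mol at M06-2X/6-311+G(d,p), 21.9 kcal/mol at ωB97X-D/6-311+G(d,p), 24.6 kcal/mol at ωB97X-D/def2-SVP and 22.0 kcal/mol at ωB97M-V/def2-TZVP. The blind forecast of 23.0 kcal/mol for the barrier in electronic energy with zero-point energy above the minimum at the reactant end of the path at ωB97M-V/def2-TZVP//B3LYP-D3(BJ)/def2-SVP in the gas phase lies 1.0 kcal/mol over the calculated value and counts as a hit.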